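Let us put the step on the board: `Cl[C:6]([CH:2]=[CH2:7])=[CH2:3].C[C:8](C)=[CH:5]C(=O)C(F)(F)F>>C[C:8]1(C)[CH2:7][CH:2]=[C:6](Cl)[CH2:3][C@H:5]1C(=O)C(F)(F)F`. Two bonds form, C7-C8 and C3-C5. C8-C5 drops to a single bond, C7-C2 and C6-C3 each drop to a single bond too, and C2-C6 rises to a double bond. The new ring holds six carbons, with chlorine on C6, two methyl groups on C8 and the trifluoroacetyl group on C5. As drawn, from left to right, this step is a Diels-Alder reaction. The saddle point we discuss here is exo, and its six reacting atoms form a ring.

So what are we asking? How high is the barrier of this step, from where do we count it, and how much does that number depend on the method we choose? Before any energy we fix our terms: here the level is ωB97M-V/def2-TZVP//B3LYP-D3(BJ)/def2-SVP in the gas phase, energies are told in electronic energy and a barrier is measured from the separated molecules, save where something else is named. For this saddle point the calculation gives a 21.4 kcal/mol barrier in electronic energy above the separated molecules at ωB97M-V/def2-TZVP//B3LYP-D3(BJ)/def2-SVP in the gas phase.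

Now the starting point. The two partners also form a complex, and that minimum at the reactant end of the path is a zero of its own. The climb to the saddle point comes out as a 25.0 kcal/mol barrier in electronic energy above the complex of the two partners at ωB97M-V/def2-TZVP//B3LYP-D3(BJ)/def2-SVP in the gas phase. How far apart do the two zeros lie at the level of the geometries? Counted from the complex of the two partners the barrier in electronic energy at B3LYP-D3(BJ)/def2-SVP in the gas phase is 7.2 kcal/mol higher than counted from the separated molecules. The depth of the complex is no sharp number here: in a double-zeta basis close partners borrow each other's basis functions, and that lowers both the complex and the transition state by a few kcal/mol against the separated molecules.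

Now we hold the structures still and change only the method. All of these numbers belong to one and the same saddle point. Keeping the structures of the saddle point and of the minima on both sides as B3LYP-D3(BJ)/def2-SVP gave them, the barrier in electronic energy above the separated molecules in the gas phase is 14.3 kcal/mol at B3LYP-D3(BJ)/def2-SVP, 18.5 kcal/mol at ωB97X-D/def2-SVP, 22.4 kcal/mol at ωB97X-D/def2-TZVP and 21.4 kcal/mol at ωB97M-V/def2-TZVP. We take the shifts one at a time. Set against B3LYP-D3(BJ)/def2-SVP, ωB97X-D/def2-SVP//B3LYP-D3(BJ)/def2-SVP raises the barrier, counted from the separated molecules, by 4.2 kcal/mol; both barriers are in electronic energy in the gas phase. Next, set against B3LYP-D3(BJ)/def2-SVP, ωB97X-D/def2-TZVP//B3LYP-D3(BJ)/def2-SVP raises the barrier, counted from the separated molecules, by 8.1 kcal/mol; both barriers are in electronic energy in the gas phase.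

Last comes the medium around the molecules, and we have three continuum settings to go through. At B3LYP-D3(BJ)/def2-SVP, in electronic energy, a conductor-like polarizable continuum model of toluene in place of the gas phase moves the barrier, counted from the separated molecules, by 0.6 kcal/mol: the two values count as about the same. Then, at B3LYP-D3(BJ)/def2-SVP, in electronic energy, the SMD (solvation model based on density) continuum model of toluene in place of the gas phase moves the barrier, counted from the separated molecules, by 1.0 kcal/mol: the two values count as about the same. Also, at B3LYP-D3(BJ)/def2-SVP, in electronic energy, the SMD (solvation model based on density) continuum model of acetonitrile in place of the gas phase moves the barrier, counted from the separated molecules, by 0.9 kcal/mol: the two values count as about the same.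

Where does the step lead? The step has a reaction energy that comes to -32.9 kcal/mol in electronic energy between the minima at the two ends of the path at B3LYP-D3(BJ)/def2-SVP in the gas phase. The step also has a reaction energy that comes to -38.6 kcal/mol in electronic energy between the minima at the two ends of the path at ωB97M-V/def2-TZVP//B3LYP-D3(BJ)/def2-SVP in the gas phase.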